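The bonds of the molecule stay the same on both sides of this step, and one drawing serves for start and end alike: `c1(ncncc1)NS(=O)(c1c(cc2[C@@H]([N:3]3[C@H:4]([CH2:6][C@H:8]([CH2:1][CH2:2]3)[C:7](F)(F)F)[c:5]3nn(cc3)C)CCOc2c1)F)=O`. No bond forms or breaks: this is a piperidine ring leaving its chair. The moving part is the ring C4-C6-C8-C1-C2-N3, closed by the bond from N3 back to C4. This ring carries the pyrazole on C4 through C5 and the trifluoromethyl carbon C7 on C8, while N3 bears the chroman, whose aromatic ring holds a fluorine and the sulfonamide leading to the pyrimidine. The energies and structures are those of OrbMol v2, a neural network potential. A chair lies at the start and a twist-boat at the end. In the chair, C5 on C4 is equatorial and C7 on C8 is equatorial.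

The forecaster took this chair as the comfortable arrangement and reckoned that leaving it forced the ring through a region with several torsions near eclipsing. The plain all-carbon ring served as the yardstick for both the barrier and the twist-boat, and the nitrogen was expected to trim those costs a little, as torsions about carbon-nitrogen bonds are softer, the atom carries one substituent instead of two, and it can also flatten or invert. The main modifier was judged to be the bulky chroman on N3, which sits beside the pyrazole on C4 and was thought to strain the starting chair through gauche crowding. Twisting the ring about the N3-C4 bond promised to open that dihedral and relieve part of the crowding, which was expected to pull both the barrier and the twist-boat energy slightly down. The trifluoromethyl on C8 lay remote from all this and was expected to keep its place at little cost, apart from a small eclipsing penalty at C8 during passage. The pyrazole was allowed to rotate to keep contact with the aromatic ring, and the sulfonamide end was counted as a spectator. The forecast therefore settled on a barrier a little below the parent value and a twist-boat moderately above the chair.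

The calculation can now be set against that forecast. Numbers mean gas-phase electronic energy, measured from the first minimum. This step carries a barrier of 11.0 kcal/mol. A single initial conformer lies behind the barrier. The forecast of 9.5 kcal/mol for the barrier proved 1.5 kcal/mol too low. The end lies 4.9 kcal/mol above the start. For the end minus the start the forecast stood at 4.5 kcal/mol, 0.4 kcal/mol too low. The same saddle point presents a barrier of 6.1 kcal/mol for the way back. The potential mimics ωB97M-V in def2-TZVPD. The shape of the ring along the path can be read from its pucker and from the geometry at the nitrogen. The total pucker of the ring reads 0.54 Å in the transition state, against 0.55 Å in the chair and 0.77 Å in the twist-boat. The angle sum at N3 reads 352° in the transition structure, against about 350° in the chair and about 345° in the twist-boat. This is the first leg of a ring inversion; the way on to the other chair was not computed.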